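The bonds to be made and broken in `c1cc([C:7]2=[CH:8][C@@H:4]3O[C@H:6]2[CH:3]=[CH:9]3)co1>>[CH:9]#[CH:3].c1cc(-[c:7]2[cH:6]o[cH:4][cH:8]2)co1` are these: C6-C3 and C4-C9 break, C6-C7 and C8-C4 rise to double bonds, C9-C3 rises to a triple bond, and C7-C8 drops to a single bond. As drawn, from left to right, this step is a retro-Diels-Alder loss of an alkyne from a 7-oxanorbornadiene to a furan.

What is the skeleton of the reactant? A six-membered carbocycle runs through C4, C8, C7, C6, C3 and C9 in turn, and a single oxygen atom spans it from C4 to C6. C4 and C6 are the bridgeheads. Each carries one hydrogen, the bridging oxygen and two ring carbons. Two bridges of two carbons link them, one holding the double bond C7-C8, the other the double bond C9-C3. The oxygen closes two five-membered rings, each made of the oxygen, C4, C6 and one of these bridges.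

What sits on the alkene carbons? C7 alone bears a substituent, a furan ring attached through a carbon that has no bond to that ring's oxygen. C8, C3 and C9 each bear one hydrogen. C7 is bonded to the bridgehead C6, and C8 to the bridgehead C4.

Which fragments separate? C9 and C3 depart with their hydrogens as acetylene, `C#C`. The five-membered ring holding the oxygen, C4, C8, C7 and C6 stays behind as a new furan ring, and the bridgeheads C4 and C6 now bear one hydrogen, the oxygen and one ring carbon each. The substituent on C7 stays in place, which gives two furan rings joined by a single bond, `c1cc(-c2ccoc2)co1`.

Both barriers are electronic energies in the gas phase, counted from the reactant at its lowest located minimum, on geometries from B3LYP-D3(BJ)/def2-SVP. From B3LYP-D3(BJ)/def2-SVP to B3LYP-D3(BJ)/def2-TZVP this step's barrier goes from 38.1 kcal/mol to 36.7 kcal/mol: by -1.4 kcal/mol. The class's own record, 193 steps computed alike: a median move of -1.6 kcal/mol, eight of ten from -2.4 kcal/mol to -1.2 kcal/mol: this step lies inside that span. Add the class's median to a barrier at B3LYP-D3(BJ)/def2-SVP: in eight of ten or more of these steps the sum lay within 0.8 kcal/mol of the barrier at B3LYP-D3(BJ)/def2-TZVP; on a next step of the class allow for as much. For this step too the sum came within the allowance: 36.5 kcal/mol, 0.2 kcal/mol from its barrier at B3LYP-D3(BJ)/def2-TZVP; taken as it is, the barrier at B3LYP-D3(BJ)/def2-SVP misses that at B3LYP-D3(BJ)/def2-TZVP by 1.4 kcal/mol; this step is itself among the 193 steps counted.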